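`CC(=O)[C@@H](C)[c:4]1[n:8][s:2][c:1](=O)[o:5]1`

How far along its path does the saddle point lie when this ring gives up carbon dioxide, and does this step go with the others of its class?

Begin with the bonds C4-O5 and S2-C1, and with the reaction as drawn: `CC(=O)[C@@H](C)[c:4]1[n:8][s:2][c:1](=O)[o:5]1>>CC(=O)[C@@H](C)[C:4]#[N+:8][S-:2].O=[C:1]=[O:5]`.

As drawn, from left to right, this step is a loss of carbon dioxide from a 1,3,4-oxathiazol-2-one to a nitrile sulfide.

Now take the structures one at a time. The reactant, `CC(=O)[C@@H](C)[c:4]1[n:8][s:2][c:1](=O)[o:5]1`, is built on a five-membered ring. Walk round that ring from C4: C4 is joined to N8, N8 to S2, S2 to C1, C1 to O5, and O5 closes the ring at C4. C1 also carries a doubly bonded oxygen outside the ring, and O5 is the second oxygen on that carbon.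

Two bonds break. C4-O5 breaks, which frees O5 from the ring carbon that bears the side chain. S2-C1 breaks, which frees C1 from sulfur. C1 is then bonded to its two oxygens alone, so it leaves as carbon dioxide, `O=[C:1]=[O:5]`, and C1-O5 rises to a double bond in that molecule.

What remains is an open chain of C4, N8 and S2, the nitrile sulfide `CC(=O)[C@@H](C)[C:4]#[N+:8][S-:2]`. C4-N8, a double bond in the ring, rises to a triple bond here. As drawn, N8 carries a formal positive charge and S2 a formal negative charge, and S2 ends the chain, bonded to N8 alone.

Next, look at what sits on the reacting atoms. N8 and S2 carry no substituent in either structure, and C1 and O5 carry nothing beyond the atoms already named. All the substitution stands on C4. It bears a carbon that holds a hydrogen, a methyl group and an acetyl group, and that carbon is a stereocentre as drawn. The ketone carbon of the acetyl group stands two bonds from C4. This side chain appears in the same form on both sides of the reaction, and none of its bonds changes.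

The question is now how far C4-O5 and S2-C1 have come at the saddle point.

Energies are electronic, at B3LYP-D3(BJ)/def2-SVP in the gas phase, counted from the minimum at the reactant end of the path; how far a bond has come means the share made of its change in Wiberg bond order between the path's two ends.

The step has a barrier of 32.1 kcal/mol and a reaction energy of +8.9 kcal/mol.

The saddle point has C4-O5 at 2.05 Å (bond order 0.26) and S2-C1 at 2.18 Å (bond order 0.54).

On the mean the two breaking bonds have come 62% of their way at the saddle point; the 44 steps of its class computed alike show a median of 62%, eight of ten between 61% and 63%: this step lies at that median.

These steps split at their median reaction energy, +8.6 kcal/mol: the less uphill half has its saddle points at a median of 62%, the other half at 62%: in this class the two halves do not part clearly; this step is of the more uphill half.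

Beside two other classes computed alike, from the most downhill on, each with its median reaction energy and the median of how far the bonds have come at its saddle points: 273 steps of the kind a 1,3-dipolar cycloaddition of a nitrile imine to an alkene: -56.0 kcal/mol, 23%; 45 steps of the kind a 1,3-dipolar cycloaddition of an azimine to an alkene: -26.9 kcal/mol, 39%; this step's own class, 44 steps: +8.6 kcal/mol, 62%.

In 100 of every 100 steps of this step's class the bond that stands in C4-O5's place is further along at the saddle point than the one in S2-C1's, in 0 the other way round; in 0 the two are level or no call can be made; in this step C4-O5 is the further along.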